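The forecaster could see the drawing and the bonds marked to change. It could not see any distance or energy from a calculation. The step as drawn is `C[C@@H:9]1[C:2](C(=O)C(F)(F)F)=[CH:5][CH2:1][S:4]1(=O)=O>>C/[CH:9]=[C:2](\C(=O)C(F)(F)F)[CH:5]=[CH2:1].O=[S:4]=O`. On the left stands a five-membered ring of S4, C1, C5, C2 and C9. The sulfur carries two oxygens, C9 carries a methyl group, C2 carries a trifluoroacetyl group, and C1 is a plain methylene. C2-C5 is the one double bond in the ring. On the right the ring is gone: sulfur dioxide has left, and an open chain of four carbons remains. C9-S4 and C1-S4 break, C2-C5 drops to a single bond, and C9-C2 and C5-C1 each rise to a double bond.

The step drawn here, read from left to right, is a cheletropic loss of sulfur dioxide from a 3-sulfolene to a diene.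

The forecaster reasoned that both bonds to sulfur would loosen in one motion. It thought the trifluoroacetyl group would pull electrons from the growing diene and resist its formation. It also thought the same group would conjugate with the product diene and lower the product energy. The forecaster concluded that the two effects would roughly cancel. The barrier should then sit close to that of the same ring without substituents. The forecaster argued that the methyl group would steady partial positive or radical character on C9 as the bond to sulfur stretched. C9-S4 should therefore be the longer of the two bonds at the transition state. The transition state should also be central. The sulfur should still be engaged with the ring, and the carbon-carbon bonds should stand between single and double.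

Now for the calculation, starting with the two bonds that have to go. The ring in the optimised reactant has a C9-S4 distance of 1.85 Å at the reactant end of the path and a C1-S4 distance of 1.84 Å.

The methyl-bearing carbon comes next, where the structure shows a C9-S4 distance of 2.28 Å at the transition state. The forecast of 2.45 Å for C9-S4 came out 0.17 Å too long. The methylene end of the ring has a C1-S4 distance of 2.41 Å. For this second length, the forecast of 2.30 Å for C1-S4 came out 0.11 Å too short, which counts as a hit. Side by side, C1-S4 at the transition state, 2.41 Å, is longer than C9-S4, 2.28 Å. The forecast that C9-S4 would be the longer of the two does not hold.

The path has a single stage. The saddle point carries a single imaginary frequency of 276i cm-1. C9-S4 makes up 45% of the stretching of the two breaking bonds in the imaginary mode, and C1-S4 makes up 55% of the stretching of the two breaking bonds in the imaginary mode.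

Next comes the height of the climb, which decides what a chemist would have to supply to drive off the gas. The level is PBE0-D3(BJ)/def2-TZVP//B3LYP-D3(BJ)/def2-SVP in the gas phase and the energies are given in electronic energy, unless something else is named; a barrier is counted from the reactant at its lowest located minimum. The climb comes out as a 33.7 kcal/mol barrier in electronic energy above the reactant at its lowest located minimum at PBE0-D3(BJ)/def2-TZVP//B3LYP-D3(BJ)/def2-SVP in the gas phase. The blind forecast of 33.0 kcal/mol for the barrier in electronic energy above the reactant at its lowest located minimum at PBE0-D3(BJ)/def2-TZVP//B3LYP-D3(BJ)/def2-SVP in the gas phase came out 0.7 kcal/mol too low, which counts as a hit. For the complete loss of sulfur dioxide, the calculation has a reaction energy of 29.2 kcal/mol in electronic energy between the separate, relaxed molecules of the two sides at PBE0-D3(BJ)/def2-TZVP//B3LYP-D3(BJ)/def2-SVP in the gas phase.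

That leaves the look of the transition state. By bond order is meant the Wiberg bond order in the IAO basis, by charge the IAO charge, at B3LYP-D3(BJ)/def2-SVP. The two bonds to sulfur show a C9-S4 bond order of 0.35 at the transition state and a C1-S4 bond order of 0.28. Along the carbon chain the optimised structure has a C9-C2 bond order of 1.29, a C5-C1 bond order of 1.46 and a C2-C5 bond order of 1.38. The sulfur atom appears as S4 with a charge of 1.90 e at the reactant end of the path, and then as S4 with a charge of 1.52 e at the transition state. C9-S4 stands at 52% of its change in bond order, and C1-S4 stands at 65% of its change in bond order. On average the two breaking bonds stand at 58% of their change in bond order. The step has a synchronicity of 0.89 at the transition state. The blind forecast that the transition state would be central holds: this is a central transition state. With the geometries unchanged, a better level, ωB97M-V/def2-TZVP, gives this step a reaction energy of +21.0 kcal/mol.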